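`C1COC(/[CH:1]=[CH:6]\[O:5][CH2:4][C:8]#[CH:9])O1`

One bond has to be made and one broken: C1-C9 forms and O5-C4 breaks as `C1COC(/[CH:1]=[CH:6]\[O:5][CH2:4][C:8]#[CH:9])O1>>C1COC([C@H:1]([CH:9]=[C:8]=[CH2:4])[CH:6]=[O:5])O1` goes from left to right. As a synthetic chemist I start by reading the drawing. On the left, C1 and C6 are the two carbons of an alkene, C1 carries a five-membered ring with two oxygens, and C6 carries O5. O5 is bonded to the methylene carbon C4, and C4 to the alkyne carbon C8, with C9 at the terminal end. On the right, C6-O5 rises to a double bond and C1-C6 drops to a single bond, which gives an aldehyde at C6. C4-C8 rises to a double bond and C8-C9 goes from triple to double, which gives an allene running C9, C8, C4. C1 now holds a hydrogen, the ring, C6 and C9, four different groups. The reacting atoms form a ring of six atoms at the transition state.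

As drawn, from left to right, this step is a propargyl Claisen-type [3,3]-sigmatropic rearrangement to an allene.

What I want from a calculation is plain: how high is the climb, and which number do I quote? One saddle point can carry several barriers, all correct. How far apart do they sit, and where does the step end?

Barriers are counted from the reactant at its lowest located minimum; unless something else is named they are given in electronic energy, in the gas phase, at ωB97M-V/def2-TZVP//B3LYP-D3(BJ)/def2-SVP. The climb to the transition state is a barrier in electronic energy above the reactant at its lowest located minimum at ωB97M-V/def2-TZVP//B3LYP-D3(BJ)/def2-SVP in the gas phase that comes to 30.2 kcal/mol.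

Next I put in the vibrations, one kind of energy at a time. Zero-point energy comes first, and the climb is then a barrier in electronic energy with zero-point energy above the reactant at its lowest located minimum at ωB97M-V/def2-TZVP//B3LYP-D3(BJ)/def2-SVP in the gas phase that comes to 28.6 kcal/mol. Enthalpy is the next kind, with a barrier in enthalpy above the reactant at its lowest located minimum at ωB97M-V/def2-TZVP//B3LYP-D3(BJ)/def2-SVP in the gas phase that comes to 28.1 kcal/mol. Harmonic free energy comes next, with a barrier in free energy (harmonic, 1 atm) above the reactant at its lowest located minimum at ωB97M-V/def2-TZVP//B3LYP-D3(BJ)/def2-SVP in the gas phase that comes to 31.3 kcal/mol.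

The low modes have a second treatment. The treatment after Grimme gives each vibration an entropy between that of a harmonic oscillator and that of a free rotor, the softer the vibration the closer to the rotor, while zero-point energy and enthalpy stay harmonic. That treatment brings a barrier in free energy (low modes after Grimme, 1 atm) above the reactant at its lowest located minimum at ωB97M-V/def2-TZVP//B3LYP-D3(BJ)/def2-SVP in the gas phase that comes to 29.9 kcal/mol. Going from electronic energy to free energy (low modes after Grimme, 1 atm) at B3LYP-D3(BJ)/def2-SVP in the gas phase moves the barrier, counted from the reactant at its lowest located minimum, by 0.3 kcal/mol, which counts as about the same.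

The last setting is the standard state. Harmonic free energy at the other standard state stands at a barrier in free energy (harmonic, 1 M) above the reactant at its lowest located minimum at ωB97M-V/def2-TZVP//B3LYP-D3(BJ)/def2-SVP in the gas phase that comes to 31.3 kcal/mol. Low modes after Grimme at that standard state give a barrier in free energy (low modes after Grimme, 1 M) above the reactant at its lowest located minimum at ωB97M-V/def2-TZVP//B3LYP-D3(BJ)/def2-SVP in the gas phase that comes to 29.9 kcal/mol.

Now the other end of the path. The step has a reaction energy of -25.3 kcal/mol in electronic energy between the minima at the two ends of the path at B3LYP-D3(BJ)/def2-SVP in the gas phase. The step ends with a reaction energy of -23.3 kcal/mol in electronic energy between the minima at the two ends of the path at ωB97M-V/def2-TZVP//B3LYP-D3(BJ)/def2-SVP in the gas phase.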